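The question is how high the barrier of the step `COC(=O)[C@H]1[C@H](S(C)(=O)=O)[C@:2]2(C)[N:1]=[N:5][C@H:3]1[N:8]=[N:4]2>>COC(=O)[C@H]1[C@H](S(C)(=O)=O)[C:2](C)=[N:1][N:5]=[CH:3]1.[N:8]#[N:4]` stands and what its transition state looks like. The forecaster could see the structures, the bonds that change, the level and the medium, and it could see no number of the calculation.

The step drawn here, read from left to right, is a retro-Diels-Alder loss of dinitrogen from the bicyclic adduct of an azine and an alkene.

In the drawn reactant C2 carries a methyl group and C3 a hydrogen. These two carbons are linked by three bridges: N5-N1, N4-N8, and a pair of ring carbons bearing the ester group and the methylsulfonyl group. The two nitrogen bridges are each drawn with a double bond. C2-N4 and N8-C3 break, and N4 and N8 leave as dinitrogen. C2-N1 and C3-N5 rise to double bonds, N4-N8 rises to a triple bond, and N5-N1 drops to a single bond. The product keeps a six-membered ring.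

The forecaster reasoned that the step should run strongly downhill because dinitrogen would leave as an exceptionally stable molecule and the ring would gain conjugation. It reasoned that such a strong drive should place the transition state early, with the breaking bonds stretched only in part and the bridgeheads rehybridized only slightly. The forecaster expected a low barrier that would still count, since two sigma bonds would have to lengthen at once and the cage would have to begin to flatten. A small inductive pull from the ester and sulfonyl groups should raise the barrier slightly. The two breaking bonds were not expected to be equal. The forecaster reasoned that the quaternary C2 with its methyl group should support developing positive or radical-like character better than C3 with its hydrogen. The forecaster expected C2-N4 to be the longer bond at the transition state, and it expected N8-C3 to trail slightly.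

For the height of the step, the level is ωB97M-V/def2-TZVP//B3LYP-D3(BJ)/def2-SVP in the gas phase and the energies are given in electronic energy with zero-point energy, unless something else is named; a barrier is counted from the minimum at the reactant end of the path. The reactant has to pass a barrier of 8.7 kcal/mol in electronic energy with zero-point energy above the minimum at the reactant end of the path at ωB97M-V/def2-TZVP//B3LYP-D3(BJ)/def2-SVP in the gas phase. The blind forecast of 17.0 kcal/mol for the barrier in electronic energy with zero-point energy above the minimum at the reactant end of the path at ωB97M-V/def2-TZVP//B3LYP-D3(BJ)/def2-SVP in the gas phase was 8.3 kcal/mol too high. The step as a whole comes with a reaction energy of -45.1 kcal/mol in electronic energy with zero-point energy between the minima at the two ends of the path at ωB97M-V/def2-TZVP//B3LYP-D3(BJ)/def2-SVP in the gas phase. The saddle point has a single imaginary frequency of 515i cm-1, and the path runs in one stage.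

Next come the two breaking bonds. The optimised reactant has C2-N4 at 1.50 Å at the reactant end of the path, and the saddle point has C2-N4 at 1.83 Å at the transition state. The forecast of 2.05 Å for C2-N4 was 0.22 Å too long. In the other breaking bond, the reactant shows N8-C3 at 1.48 Å at the reactant end of the path, and the saddle point shows N8-C3 at 1.76 Å at the transition state. The forecast of 1.95 Å for N8-C3 was 0.19 Å too long. N8-C3 at the transition state, 1.76 Å, is shorter than C2-N4, 1.83 Å.

How far have the bonds come at this point? The charges are IAO charges and the bond orders are of Wiberg's kind, in the IAO basis, at B3LYP-D3(BJ)/def2-SVP. The two bonds that break stand at a bond order of 0.55 for C2-N4 at the transition state and a bond order of 0.61 for N8-C3. The departing nitrogen pair has a bond order of 2.33 for N4-N8. In the ring the calculation has a bond order of 1.24 for C2-N1, a bond order of 1.25 for C3-N5 and a bond order of 1.56 for N5-N1. In terms of progress, C2-N4 has made 41% of its change in bond order, and N8-C3 has made 37% of its change in bond order. The two breaking bonds have made 39% of their change in bond order on average. In the motion across the saddle point, C2-N4 makes up 47% of the stretching of the two breaking bonds in the imaginary mode, and N8-C3 makes up 53% of the stretching of the two breaking bonds in the imaginary mode. At the transition state, C2-N4 and N8-C3 are about equally far along, with a synchronicity of 0.94 at the transition state. The blind forecast that the transition state would be early holds: the saddle point is early.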